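I read the drawing before anything else: `C[CH:8](O[C:6](N)=[O:4])[C:5](N)=O`. C8 is a methine carbon. It carries a methyl group, a hydrogen, an oxygen and the amide carbon C5. C5 bears an amino group and its own carbonyl oxygen. The oxygen on C8 is bonded to C6, the carbamate carbon. C6 bears an amino group and the carbonyl oxygen O4.

Next the product, `C[CH:8]1O[C:6]1(N)[O:4][C:5](N)=O`. I compare the two drawings bond by bond. C8-C5 breaks. C5-O4 forms. C8-C6 forms. In the product C8, C6 and the oxygen between them make a ring of three atoms. C6-O4 drops to a single bond. The carbamoyl group has changed its anchor from carbon to oxygen. The reacting atoms C8, C6, O4 and C5 make a ring of four at the saddle point.

What would a person say who has only these drawings? The forecaster reasoned that oxygen attack on a carbonyl carbon should be easy. It reasoned that this attack would supply the push that expels C5 from C8. The forecaster thought that the closure onto C6 should need carbanion-like character at C8 and the cost of a small ring. The forecaster concluded that the new carbon-oxygen bond should be the shorter and more advanced of the two forming bonds. On the energy, the forecaster argued that cutting a carbon-carbon bond in a neutral molecule with no charge to help should be costly. It reasoned that making the carbamate carbon tetrahedral inside a small ring would add to the cost. The forecaster held that the nucleophilic oxygen and the amino group on C6 should be the only help. A barrier above those of ordinary polar additions was therefore expected.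

I go to the geometry of the saddle point. The calculation gives lengths of 2.03 Å for C8-C6 and 1.50 Å for C5-O4 and 2.37 Å for C8-C5 at the transition state. For the ring-closing contact, the forecast of 2.05 Å for C8-C6 came out 0.02 Å too long, which counts as a hit. For the oxygen contact, the forecast of 1.85 Å for C5-O4 came out 0.35 Å too long.

Distances alone do not tell me shares of change. I need bond orders, and a definition comes with them: by bond order is meant the Wiberg bond order in the IAO basis, by charge the IAO charge, at B3LYP-D3(BJ)/def2-SVP on the data set's geometries. The calculation gives C5-O4 with a bond order of 0.72 at the transition state and C8-C6 with a bond order of 0.24. On how far each has come: C5-O4 has made 74% of its change in bond order, and C8-C6 has made 25% of its change in bond order. On the two forming bonds, the blind forecast that C5-O4 would be further along than C8-C6 at the transition state holds: C5-O4 is further along than C8-C6 at the transition state. The breaking bond is next: C8-C5 has made 76% of its change in bond order at the transition state. Set against the oxygen bond, at the transition state, C8-C5 and C5-O4 are about equally far along. Which charges sit on the two carbons of the ring closure? The calculation gives C8 with a charge of -0.23 e at the transition state, beside C6 with a charge of 0.61 e. The old carbonyl bond shows up as C6-O4 with a bond order of 1.09. Over the whole set, the three forming and breaking bonds have made 59% of their change in bond order on average, and the transition state is central.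

Only here do I ask about energies, and I fix the convention: the level is B3LYP-D3/TZVP in the gas phase and the energies are given in electronic energy, unless something else is named; a barrier is counted from the reactant as the data set optimised it on its own. The energies are the RGD1 data set's own, at B3LYP-D3/TZVP; the set assigned the saddle point to this reaction with a trained classifier and reports no path followed from it at a DFT level; bond orders and charges are ours, at B3LYP-D3(BJ)/def2-SVP on the data set's geometries. How high is the saddle point? The calculation gives a barrier of 95.4 kcal/mol in electronic energy at B3LYP-D3/TZVP in the gas phase (above the reactant as the data set optimised it on its own). Held against that number, the blind forecast of 62.0 kcal/mol for the barrier in electronic energy at B3LYP-D3/TZVP in the gas phase (above the reactant as the data set optimised it on its own) came out 33.4 kcal/mol too low. How do the two sides compare? The calculation gives a reaction energy of 39.6 kcal/mol in electronic energy at B3LYP-D3/TZVP in the gas phase (between the molecules of the two sides, each as the data set optimised it on its own). For the way back, the calculation gives a 55.8 kcal/mol reverse barrier in electronic energy at B3LYP-D3/TZVP in the gas phase (above the product as the data set optimised it on its own).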